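Which bonds have to be made and broken in the step `COC[NH2+:9][BH3-:7].C1C[C:2](=[O:6])C1>>COC[NH:9][BH2:7].C1C[CH:2]([OH:6])C1`, and what stands on each side of it?

The step drawn here, read from left to right, is a transfer of two hydrogens from an amine borane to a carbonyl group.

H9-O6 and H7-C2 are the two bonds to be made; H9-N9 and B7-H7 are the two to be broken. Two molecules stand on the left. The first, `[BH3-:7][NH2+:9]COC`, has N9 bonded to B7, to a methoxymethyl group and to two hydrogens, one of them H9; B7 carries three hydrogens, one of them H7. As drawn, N9 bears a formal positive charge and B7 a formal negative charge. The second, `[O:6]=[C:2]1CCC1`, is cyclobutanone, a four-membered carbon ring in which C2 carries O6 by a double bond. H7 passes from B7 to C2, and H9 passes from N9 to O6. The two hydrogens leave neighbouring atoms and arrive on neighbouring atoms. C2-O6 drops to a single bond. Two molecules stand on the right. In `[BH2:7][NH:9]COC`, N9 has one hydrogen beside B7 and the methoxymethyl group, B7 has two hydrogens, and neither atom bears a formal charge. The other, `[OH:6][CH:2]1CCC1`, is cyclobutanol: C2 bears the former H7 and O6, and O6 with H9 forms a hydroxyl group.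

By reaction energy is meant the difference between the separate, relaxed molecules of the two sides; the energies are electronic, in the gas phase; one set of geometries, optimised at B3LYP-D3(BJ)/def2-SVP, serves both levels. For this step the calculation gives a reaction energy of -21.2 kcal/mol at M06-2X/def2-TZVP and of -18.4 kcal/mol at ωB97M-V/def2-TZVP: a shift of +2.8 kcal/mol. For this class (296 counted steps), the median shift is +2.3 kcal/mol, with eight of ten between +2.0 kcal/mol and +2.7 kcal/mol; among those counted, this step lies over that span. With a further step of this class in hand, add 2.3 kcal/mol to the value at M06-2X/def2-TZVP, and the result estimates its reaction energy at ωB97M-V/def2-TZVP, with a margin of 0.4 kcal/mol, that span's farthest reach from its median; the margin is on the shift between the two levels alone, not on how accurate either level is. This step by the rule: -21.2 kcal/mol plus 2.3 kcal/mol comes to -18.9 kcal/mol, against -18.4 kcal/mol at ωB97M-V/def2-TZVP; the difference, 0.5 kcal/mol, is outside the margin.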